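The isopropyl member: `CC(C)[C:6]1=[C:1](Cl)[C:9](=[O:5])[C:10](=[O:4])[O:2]1>>CC(C)[C:6]([C:1](Cl)=[C:9]=[O:5])=[O:2].[C-:10]#[O+:4]`. The trifluoromethoxy member: `FC(F)(F)O[C:6]1=[C:1](Cl)[C:9](=[O:5])[C:10](=[O:4])[O:2]1>>[O+:4]#[C-:10].FC(F)(F)O[C:6](=[O:2])[C:1](Cl)=[C:9]=[O:5]`.

The two reactions shown share their class: either one, taken from left to right as drawn, is a loss of carbon monoxide from a furan-2,3-dione to an alpha-oxoketene.

The two structures differ at one position, C6, which bears an isopropyl group in the isopropyl member and a trifluoromethoxy group in the trifluoromethoxy member. On the left-hand side of each reaction stands one molecule, a five-membered ring of O2, C6, C1, C9 and C10, with chlorine on C1 and the carbonyl oxygens O5 on C9 and O4 on C10. On the right-hand side stand two molecules: carbon monoxide, made up of C10 and O4, and an open-chain alpha-oxoketene that holds the remaining ring atoms. Two bonds of the ring are gone, O2-C10 and C10-C9. C10-O4, a double bond on the left-hand side, is the triple bond of carbon monoxide on the right-hand side. O2-C6 rises to a double bond. C9-C1 rises to a double bond, and C1, C9 and O5 make up the ketene unit. C1-C6 drops to a single bond. The changed group sits directly on C6, an atom whose bonds change, on both sides of each reaction: the isopropyl group is attached through a carbon atom, the trifluoromethoxy group through an oxygen atom.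

Lower means more negative or less positive, and a lower member is named only where the two differ by more than 1.0 kcal/mol; the level B3LYP-D3(BJ)/def2-SVP and electronic energy are common to the four reaction energies; the four numbers rest on the structures optimised in the gas phase; both reaction energies are defined alike: the difference between the separate, relaxed molecules of the two sides, with the left-hand side subtracted.

In the gas phase the isopropyl member shows a reaction energy of 25.3 kcal/mol, the trifluoromethoxy member one of 9.8 kcal/mol; the trifluoromethoxy member's reaction energy is the lower of the two, by 15.5 kcal/mol.

The isopropyl member has a reaction energy of 27.6 kcal/mol in a conductor-like polarizable continuum model of acetonitrile, the trifluoromethoxy member one of 11.1 kcal/mol; the trifluoromethoxy member's reaction energy is the lower of the two, by 16.5 kcal/mol.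

Subtracting the isopropyl member's reaction energy from the trifluoromethoxy member's gives the energy of a formal exchange: the trifluoromethoxy member's reaction forwards, the isopropyl member's backwards.

On going from the gas phase to the conductor-like model of acetonitrile the reaction energy of the isopropyl member shifts by +2.3 kcal/mol, the one of the trifluoromethoxy member by +1.3 kcal/mol; the difference reads -15.5 kcal/mol in the gas phase and -16.5 kcal/mol in the conductor-like model of acetonitrile and so changes by 1.0 kcal/mol.

Within the class (341 counted pairs from 235 reactions), by size, reaction energies shift by 1.7 kcal/mol in the median and differences change by 0.4 kcal/mol; eight in ten differences change by no more than 1.0 kcal/mol; for the 196 pairs that can be ranked in the gas phase, the ranking in the conductor-like model of acetonitrile is the same in 185, reversed in 1 and too close to call in 10; this pair is part of that count.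

Given a further pair from this class, the difference in the conductor-like model of acetonitrile can be put equal to the one in the gas phase, a rule that is off by 1.0 kcal/mol or less eight times out of ten; the ranking is kept in 185 of 196 ranked pairs; single reaction energies are shifted at least twice as much, 1.7 kcal/mol against 0.4 kcal/mol in the median; what is measured is the change of medium, not the error of the continuum model.

For this pair the rule is off by 1.0 kcal/mol, a miss within the 1.0 kcal/mol that covers eight pairs in ten; the trifluoromethoxy member stays the lower member, in the gas phase and in the conductor-like model of acetonitrile.

How often such an estimate holds was counted on some computed cases of the class; for further cases it may hold less often.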